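`C/[CH:1]=[CH:3]\c1cccc(Cl)c1.C[C:10](=[O:9])[O:7][OH:4]`

Three bonds have to be made, C1-O4, C3-O4 and H4-O9, and two broken, O4-H4 and O4-O7, in the reaction as drawn: `C/[CH:1]=[CH:3]\c1cccc(Cl)c1.C[C:10](=[O:9])[O:7][OH:4]>>C[C@@H:1]1[C@H:3](c2cccc(Cl)c2)[O:4]1.C[C:10]([OH:9])=[O:7]`. As drawn, from left to right, this step is an epoxidation of an alkene by a peracid (the Prilezhaev reaction). The left side holds two molecules. The alkene has its double bond between C1 and C3; C1 bears a methyl group and C3 a benzene ring with a chlorine atom meta to the point of attachment, and the methyl group and the ring stand cis across that double bond. The peracid is peracetic acid, in which a methyl group sits on the carbonyl carbon C10, O9 is the carbonyl oxygen, and the chain runs from C10 through O7 to O4, which carries H4. The right side holds two molecules as well. The epoxide is a three-membered ring of C1, C3 and O4, in which C1-C3 drops to a single bond, and its methyl group and chlorophenyl ring stand cis on that ring. Of the atoms of the peracid, O4 alone passes to the alkene carbons. The other product is acetic acid. In it the former H4 sits on O9, C10-O9 drops to a single bond, and O7-C10 rises to a double bond. A single level serves throughout, B3LYP-D3(BJ)/def2-SVP in the gas phase, for geometries and harmonic frequencies too; the two reaction energies told here are taken between the separate, relaxed molecules of the two sides, as the product side's energy less the reactant side's; throughout this class two molecules become two others; free energies are for ideal gases at 298.15 K, each species at 1 atm. This step has an electronic reaction energy of -49.7 kcal/mol; in free energy it stands at -47.9 kcal/mol: a correction of +1.8 kcal/mol. By itself the entropy term is +1.0 kcal/mol: no molecule is gained or lost, so little free motion is traded for vibration or back; beside the entropy term stands +0.8 kcal/mol of zero-point energy and thermal enthalpy. Across all classes, over 2,071 computed steps in which two molecules become two others (none larger than 23 non-hydrogen atoms), +1.9 kcal/mol is the median correction, and from +0.1 kcal/mol to +3.7 kcal/mol lie four in five; for a similar step of a class not counted here: add 1.9 kcal/mol to its electronic reaction energy; margin 1.8 kcal/mol. A step run backwards has the opposite correction, though, so that estimate holds only for steps like those counted. Set apart as this class, 503 counted steps show a median correction of +1.9 kcal/mol, with +1.4 kcal/mol to +2.4 kcal/mol for four in five; this step lies inside that range. To estimate the reaction energy in free energy of a further step of this class, add 1.9 kcal/mol to its electronic reaction energy and allow 0.5 kcal/mol, that range's farthest reach from its median; such a margin covers the correction alone and says nothing of how accurate either reaction energy is. On this step, by the count of molecules alone, -49.7 kcal/mol plus 1.9 kcal/mol gives -47.8 kcal/mol, 0.1 kcal/mol from the computed -47.9 kcal/mol: inside the count's margin of 1.8 kcal/mol. The class's rule yields -49.7 kcal/mol plus 1.9 kcal/mol, that is -47.8 kcal/mol, and leaves 0.1 kcal/mol to the computed -47.9 kcal/mol: inside the class's margin of 0.5 kcal/mol; the two estimates are equally close.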